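Notes on one step, kept for later. The alkene in `C/[CH:7]=[CH:6]\N` is an enamine: an amino group sits on C6, a methyl group sits on C7, and each of these two carbons bears one hydrogen. Its partner `C[CH2:2][CH:5]=O` is propanal: C5 is the aldehyde carbon, with its oxygen and one hydrogen, and next to it sits C2, a methylene carbon that carries the methyl end of the chain. The whole step as drawn: `C/[CH:7]=[CH:6]\N.C[CH2:2][CH:5]=O>>C[C@@H:7]([C@@H:6](N)[CH:5]=O)[CH2:2]C`. Its class: steps of two public data sets, computed anew, in which bonds between the same elements form, break and change their order in the same pattern.

The bond that breaks is C2-C5, the carbon-carbon single bond between the aldehyde carbon and the methylene carbon, and the two alkene carbons take up its two ends. C2-C7 forms, C5-C6 forms, and C6-C7 drops to a single bond. Worth noting which end goes where: the aldehyde carbon lands on the carbon with the amino group, and the methylene carbon lands on the carbon with the methyl group. The oxygen on C5 and the nitrogen on C6 take part in none of these bond changes, and each reacting carbon has the same number of hydrogens on both sides of the arrow. At the transition state the reacting atoms C2, C5, C6 and C7 form a ring of four atoms. New in `C[CH2:2][C@@H:7](C)[C@@H:6](N)[CH:5]=O`: C6 now bears the amino group and the formyl group, C7 bears the methyl group and an ethyl group made of C2 and its methyl, and both carbons are drawn as defined stereocentres.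

The geometries come from B3LYP-D3(BJ)/def2-SVP; the barriers, electronic energies in the gas phase, count from the separated molecules. The barrier of this step: 70.8 kcal/mol at B3LYP/def2-SVP; 63.8 kcal/mol at B3LYP-D3(BJ)/def2-SVP; the move, -7.0 kcal/mol. Of its class 189 steps are computed alike: for them that move has a median of -7.1 kcal/mol, and eight of ten lie between -8.6 kcal/mol and -5.6 kcal/mol: this step lies inside that span. In eight of ten or more of these steps the class's median, added to the barrier at B3LYP/def2-SVP, gave the barrier at B3LYP-D3(BJ)/def2-SVP to within 1.5 kcal/mol: on a next step of the class computed alike allow for that much. On this step itself 70.8 kcal/mol with the median added gives 63.7 kcal/mol, 0.1 kcal/mol from the 63.8 kcal/mol at B3LYP-D3(BJ)/def2-SVP: within that allowance; with nothing added the two barriers lie 7.0 kcal/mol apart; this step is itself among the 189 steps counted.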